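On seeing `N[O:7][C:2](N)=O.C/[CH:9]=[N:3]\O>>C[CH:9]([N:3](O)[C:2](N)=O)[O:7]N` the forecaster pictured a four-center insertion. Partner A is `N[O:7][C:2](N)=O`, which bears C2 and O7, and partner B is `C/[CH:9]=[N:3]\O`, which bears N3 and C9.

The drawing is easy to read. Partner A has a carbonyl carbon, C2, that carries an amino group and O7, and O7 carries an amino group of its own. Partner B has a methyl and a hydrogen on C9, a double bond from C9 to N3, and a hydroxyl on N3. In the product C9 holds O7 and N3, and N3 holds C2 and the hydroxyl, while C2 keeps its carbonyl oxygen and its amino group. So N3-C2 forms, C9-O7 forms, C2-O7 breaks and C9-N3 drops to a single bond. The reacting atoms C2, O7, C9 and N3 make a ring of four atoms at the transition state.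

The forecaster reasoned that the lone pair on N3 would be only modestly available. It reasoned that C2 would be a poor target, deactivated by donation from its amino group. O7 was thought to be a reasonable leaving group because the nitrogen next to it should stabilize the developing negative charge. The methyl on C9 should slightly get in the way of the approach and should also stabilize the positive character at C9. The forecaster judged the four-center arrangement poorly set up, since the forming and breaking bonds could not align well. The barrier would then lie well above that of a simple addition to a carbonyl. The forecaster reasoned that attack of N3 on C2 would be the easiest part and that oxygen transfer to C9 would lag. It expected C2-O7 to be only partly stretched at the transition state, with C9-O7 still long. It expected a central transition state. It guessed a figure for the barrier and for each of these two lengths.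

Now the calculation. The path runs in one stage, through a saddle point with a single imaginary frequency of 371i cm-1. In that mode, C2-O7 makes up 52% of the stretching of the three forming and breaking bonds in the imaginary mode, and C9-O7 makes up 38% of the stretching of the three forming and breaking bonds in the imaginary mode. N3-C2 makes up 10% of the stretching of the three forming and breaking bonds in the imaginary mode.

Take the bond that has to go. The optimised structures have C2-O7 at 1.36 Å at the reactant end of the path and C2-O7 at 1.86 Å at the transition state. The forecast of 1.85 Å for C2-O7 came out 0.01 Å too short, which counts as a hit. The new oxygen bond comes next, and the path holds C9-O7 at 1.44 Å at the product end of the path and C9-O7 at 2.20 Å at the transition state. The forecast of 2.10 Å for C9-O7 came out 0.10 Å too short, which counts as a hit. The nitrogen side shows N3-C2 at 1.57 Å and N3-C2 at 1.43 Å at the product end of the path.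

The charges are IAO charges and the bond orders are of Wiberg's kind, in the IAO basis, at B3LYP-D3(BJ)/def2-SVP. The saddle point has N3-C2 with a bond order of 0.75 at the transition state, C9-O7 with a bond order of 0.24 and C2-O7 with a bond order of 0.43. The old double bond appears as C9-N3 with a bond order of 1.47. N3-C2 stands at 75% of its change in bond order, C9-O7 stands at 26% of its change in bond order and C2-O7 stands at 59% of its change in bond order. The three forming and breaking bonds have made 54% of their change in bond order on average, with a synchronicity of 0.74 at the transition state. The blind forecast that the transition state would be central holds: the transition state is central. Along the path C9-O7 lags behind N3-C2, and along the path C9-O7 lags behind C2-O7.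

That leaves the energy. The level is ωB97M-V/def2-TZVP//B3LYP-D3(BJ)/def2-SVP in the gas phase and the energies are given in electronic energy, unless something else is named; a barrier is counted from the complex of the two partners. Getting into shape has a price, and the calculation puts it at 67.9 kcal/mol of electronic energy to distort partner A into its transition-state shape at B3LYP-D3(BJ)/def2-SVP in the gas phase. The other partner needs 6.7 kcal/mol of electronic energy to distort partner B into its transition-state shape at B3LYP-D3(BJ)/def2-SVP in the gas phase. Once in place, the two partners have an electronic interaction energy of -33.8 kcal/mol between the two distorted partners at the transition state at B3LYP-D3(BJ)/def2-SVP in the gas phase. Between the two ends of the path lies a reaction energy in electronic energy between the minima at the two ends of the path at ωB97M-V/def2-TZVP//B3LYP-D3(BJ)/def2-SVP in the gas phase that comes to 3.5 kcal/mol. Keeping the structures of the saddle point and of the minima on both sides as B3LYP-D3(BJ)/def2-SVP gave them, the barrier in electronic energy above the complex of the two partners in the gas phase is 54.3 kcal/mol at B3LYP-D3(BJ)/def2-SVP, 59.9 kcal/mol at M06-2X/def2-TZVP and 57.9 kcal/mol at ωB97M-V/def2-TZVP. The blind forecast of 42.0 kcal/mol for the barrier in electronic energy above the complex of the two partners at ωB97M-V/def2-TZVP//B3LYP-D3(BJ)/def2-SVP in the gas phase came out 15.9 kcal/mol too low.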